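Which bonds change in the step `CO[C:2]([O:5][CH2:4][C:7](F)=[CH2:6])=[CH2:8]>>CO[C:2](=[O:5])[CH2:8][CH2:6][C:7](F)=[CH2:4]`, and what barrier does the step carry?

C2 carries the methoxy group and O5, and a double bond joins it to the methylene end C8. O5 leads on to the methylene carbon C4, and C4 is joined to C7. C7 carries the fluorine atom, and a double bond joins it to the methylene end C6. The reacting atoms make up an open chain of six, C8, C2, O5, C4, C7 and C6, with a carbon-carbon double bond at each end of it. As drawn, from left to right, this step is a Claisen-type [3,3]-sigmatropic rearrangement of an allyl vinyl or allyl aryl ether, sulfide or amine.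

The two ends of that chain are the atoms that meet: C8-C6 forms, a new carbon-carbon bond. At the other side of the chain O5-C4 breaks, and this parts the oxygen from the fluorinated allyl unit. C2-O5 rises to a double bond, and C8-C2 drops to a single bond. C4-C7 rises to a double bond, and C7-C6 drops to a single bond. The methoxy group stays on C2 and the fluorine atom stays on C7, and their bonds to those carbons stand outside the list of changes. At the saddle point the six reacting atoms form a ring, and the shape of that ring is a chair. What is new in the product `[CH2:4]=[C:7](F)[CH2:6][CH2:8][C:2](=[O:5])OC` is the ester group at C2, with O5 as its carbonyl oxygen, and the link of two methylene carbons, C8 and C6, that joins this group to C7; C7 now bears C4 as its methylene end.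

Counted from the reactant at its lowest located minimum: electronic energies, gas phase, geometries from B3LYP-D3(BJ)/def2-SVP throughout. 28.4 kcal/mol at M06-2X/def2-TZVP, 27.1 kcal/mol at ωB97M-V/def2-TZVP: this step's barrier moves by -1.3 kcal/mol between the two. The class's own record, 2,091 steps computed alike: a median move of -1.1 kcal/mol, eight of ten from -1.6 kcal/mol to -0.2 kcal/mol: this step lies inside that span. Add the class's median to a barrier at M06-2X/def2-TZVP: in eight of ten or more of these steps the sum lay within 0.9 kcal/mol of the barrier at ωB97M-V/def2-TZVP; on a next step of the class allow for as much. For this step too the sum came within the allowance: 27.3 kcal/mol, 0.2 kcal/mol from its barrier at ωB97M-V/def2-TZVP.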